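The two partners carry their groups on different atoms. In the sulfine `CC(C)/[CH:2]=[S+:7]/[O-:1]`, C2 bears an isopropyl group and one hydrogen and is doubly bonded to S7; S7 carries the formal positive charge and holds O1, which carries the formal negative charge. In the alkene `c1coc([CH:8]=[CH2:3])n1`, C8 bears one hydrogen and an oxazole ring, joined through the ring carbon that lies between the ring oxygen and the ring nitrogen, and C3 is the unsubstituted methylene end of the double bond C3-C8. The reaction as drawn is `CC(C)/[CH:2]=[S+:7]/[O-:1].c1coc([CH:8]=[CH2:3])n1>>CC(C)[C@@H:2]1[S:7][O:1][C@H:8](c2ncco2)[CH2:3]1`. As drawn, from left to right, this step is a 1,3-dipolar cycloaddition of a sulfine (a thiocarbonyl oxide) to an alkene.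

Reading the two sides against each other gives the bonds at stake. The isopropyl-bearing C2 meets the methylene end C3, and O1 meets the oxazole-bearing C8, so C2-C3 and O1-C8 form as the two new bonds. C2-S7 and C3-C8 each drop to a single bond. The drawn product holds a five-membered ring in which sulfur is bonded to oxygen and to the carbon that bears the isopropyl group; the oxazole ring stands on the carbon bonded to the ring oxygen. Both ring carbons that bear a substituent are drawn with a defined configuration.

What the drawing leaves open is the path itself. Two conventions apply from here on. Barriers are counted from the complex of the two partners; unless something else is named they are given in electronic energy, in the gas phase, at B3LYP-D3(BJ)/def2-SVP. By bond order is meant the Wiberg bond order in the IAO basis, by charge the IAO charge.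

The atoms to watch are C2 and C3, and then O1 and C8. 25% into the stretch of the path in which the bonds change, the electronic energy at B3LYP-D3(BJ)/def2-SVP in the gas phase stands at 9.3 kcal/mol above the complex of the two partners; C2-C3 is 2.20 Å long (bond order 0.33), O1-C8 is 2.63 Å long (0.12).

Where does the transition state lie? The transition state lies at 32% of the stretch of the path in which the bonds change, and judged by how far the bond changes have come, the transition state is early. How high is that saddle point? The calculation finds a barrier in electronic energy above the complex of the two partners at B3LYP-D3(BJ)/def2-SVP in the gas phase that comes to 10.0 kcal/mol. Beside it stands a barrier in electronic energy above the complex of the two partners at ωB97M-V/def2-TZVP//B3LYP-D3(BJ)/def2-SVP in the gas phase that comes to 18.4 kcal/mol.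

Do C2-C3 and O1-C8 change together or one after the other? Along the path the bonds change in one stage, and along the path O1-C8 lags behind C2-C3. C2-C3 reaches half of its change at 33% of the stretch of the path in which the bonds change, and O1-C8 reaches half of its change at 73% of that stretch.

Turn again to C2 and C3, and to O1 and C8. 100% into the stretch of the path in which the bonds change, the electronic energy at B3LYP-D3(BJ)/def2-SVP in the gas phase stands at 22.7 kcal/mol below the complex of the two partners; C2-C3 is 1.55 Å long (bond order 0.99), O1-C8 is 1.54 Å long (0.87). The point at 100% of that stretch is not the path's end: its energy stands 10.1 kcal/mol above the minimum at the product end of the path. The path has a -32.8 kcal/mol reaction energy in electronic energy between the minima at the two ends of the path at B3LYP-D3(BJ)/def2-SVP in the gas phase. Oxidised sulfur needs a larger basis than def2-SVP. With the geometries unchanged, a better level, ωB97M-V/def2-TZVP, gives this step a reaction energy of -28.5 kcal/mol.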